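`O=c1o[cH:6][cH:1][cH:5][c:4]1C(F)(F)F.CC(C)(C)[C:8]#[CH:3]>>CC(C)(C)[C:8]1=[CH:3][C@@:4]2(C(F)(F)F)C(=O)O[C@@H:6]1[CH:1]=[CH:5]2`

`O=c1o[cH:6][cH:1][cH:5][c:4]1Cl.CC(C)(C)[C:8]#[CH:3]>>CC(C)(C)[C:8]1=[CH:3][C@@:4]2(Cl)C(=O)O[C@@H:6]1[CH:1]=[CH:5]2`

Taken from left to right as drawn, the one reaction is a Diels-Alder reaction of a 2-pyrone with an alkyne and so is the other.

A single substituent separates the two structures: the trifluoromethyl member has a trifluoromethyl group where the chloro member has a chlorine atom. On the left-hand side of each reaction stand two molecules, a pyrone bearing that group and an alkyne with a tert-butyl group on one end and a hydrogen on the other. The pyrone is a six-membered ring holding one ring oxygen and one carbonyl carbon. On the right-hand side of each reaction stands one molecule, a bicycle in which a six-membered carbocycle is spanned by a two-atom lactone bridge.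

For both members, the right-hand side has two bonds that the left-hand side lacks. C4-C3 forms, joining the pyrone to the alkyne carbon that carries the hydrogen. C6-C8 forms, joining the ring carbon next to the ring oxygen to the alkyne carbon that carries the tert-butyl group. No bond is lost outright. With the pyrone drawn in alternating bonds, C4-C5 and C1-C6 each drop to a single bond and C5-C1 rises to a double bond. C3-C8 is a triple bond on the left and a double bond on the right. The changed group sits on C4 on both sides, directly on an atom whose bonds change, and on the right-hand side that atom is one end of the new C4-C3 bond.

A reaction energy is, for both members, the difference between the separate, relaxed molecules of the two sides, left-hand side subtracted from right-hand side; only the level changes; the reaction energies stay electronic and in the gas phase; at neither level is a structure relaxed again: reactants and products stand as optimised at B3LYP-D3(BJ)/def2-SVP; lower means further towards the negative; at 1.0 kcal/mol or less apart, two reaction energies are too close to call.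

At B3LYP/def2-SVP the trifluoromethyl member shows a reaction energy of -27.7 kcal/mol, the chloro member one of -25.9 kcal/mol, so that the trifluoromethyl member lies 1.8 kcal/mol lower.

At B3LYP-D3(BJ)/def2-SVP, -38.5 kcal/mol is computed as the reaction energy of the trifluoromethyl member, -36.4 kcal/mol as that of the chloro member; the trifluoromethyl member's reaction energy is the lower of the two, by 2.1 kcal/mol.

On paper, the chloro member's reaction forwards and the trifluoromethyl member's backwards add up to an exchange, whose energy is the chloro member's reaction energy less the trifluoromethyl member's.

As the level changes, the trifluoromethyl member's reaction energy shifts by -10.8 kcal/mol, the chloro member's by -10.5 kcal/mol: the difference goes from +1.8 kcal/mol to +2.1 kcal/mol, a change of 0.3 kcal/mol.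

The count for this class covers 533 pairs built from 315 reactions: a pair's difference changes by a median of 1.1 kcal/mol, against 8.9 kcal/mol for a reaction energy alone, both as sizes; in eight pairs out of ten the change is 2.3 kcal/mol or less; a lower member is named at B3LYP/def2-SVP in 419 pairs; at B3LYP-D3(BJ)/def2-SVP that member stays lower in 364, gives way in 4, and the call is too close in 51; this pair is part of that count.

If the pair is a new one of this class, no correction is applied: the difference at B3LYP/def2-SVP is taken over at B3LYP-D3(BJ)/def2-SVP, and eight times out of ten that misses by 2.3 kcal/mol or less; in 364 of the 419 ranked pairs the lower member stays the same; for a single reaction energy the median shift is 8.9 kcal/mol, two times the difference's 1.1 kcal/mol or more; the counts compare one setting with the other and give no verdict on either level.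

For this pair the rule is off by 0.3 kcal/mol, a miss within the 2.3 kcal/mol that covers eight pairs in ten; and the trifluoromethyl member keeps the lower reaction energy from B3LYP/def2-SVP to B3LYP-D3(BJ)/def2-SVP.

How often such an estimate holds was counted on some computed cases of the class; for further cases it may hold less often.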